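Student: What does the step `COc1ccccc1OC[C@H]1N(C(=O)CC(=O)[O-])CC[S@@+:6]1[O-:5].O=C([CH2:2][Cl:4])NC>>CNC(=O)[CH2:2][O:5][S@+:6]1CCN(C(=O)CC(=O)[O-])[C@@H]1COc1ccccc1OC.[Cl-:4]` do, and how high is its barrier?

Tutor: Look at the drawn groups first. C2 is a methylene carbon bonded to Cl4 and to the carbonyl carbon of an amide. O5 carries a formal negative charge and sits on S6, which carries a formal positive charge. S6 is a ring atom, and its ring neighbours are a methylene carbon and the carbon bearing the methoxyphenoxymethyl group. The ring nitrogen carries an acyl chain that ends in a carboxylate.

Now compare the two sides. O5-C2 forms and C2-Cl4 breaks, and in the product O5 bridges S6 and C2. In kind, the step is a halide displacement at carbon by an anion.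

So what are the distances around C2? The calculation gives the chloroacetamide a C2-Cl4 distance of 1.79 Å at the reactant end of the path. The optimised saddle structure has O5-C2 at 1.82 Å and C2-Cl4 at 2.45 Å at the transition state, with O5-C2-Cl4 at 171° at the saddle. On the other side stands an O5-C2 distance of 1.44 Å in the path's last minimum.

How far has each bond changed at that saddle point? Next, the bonds: Wiberg bond orders and charges were taken from GFN2-xTB. The calculation gives O5-C2 with a bond order of 0.47 at the saddle, C2-Cl4 with a bond order of 0.35 and S6-O5 with a bond order of 1.44.

Which partner gives charge to which? The substrate has given up charge at the saddle point, and the chloroacetamide has taken up charge at the saddle point.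

What is the barrier, then? Geometries and energies were taken from a neural network potential named OrbMol v2. For the energies, the scale is gas-phase free energy (Grimme's treatment of low modes, at 298 K and 1 atm), from the separate molecules, unless noted. This step has a barrier of 37.1 kcal/mol. The path was traced from a single starting conformer.

And how do the products compare with the reactants? The two sides stand apart by a reaction energy of 44.9 kcal/mol, between the separated, relaxed molecules of both sides. The potential mimics ωB97M-V with def2-TZVPD.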